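Read from the drawing `C=C[C:6]#[N+:3][O-:8].COC(=O)[C:4]#[C:2]C(F)(F)F>>C=C[c:6]1[n:3][o:8][c:4](C(=O)OC)[c:2]1C(F)(F)F`, a vinyl group sits on C6, a trifluoromethyl group on C2 and a methyl ester group, joined through its carbonyl carbon, on C4, while O8 has N3 as its sole neighbour. As drawn, from left to right, this step is a 1,3-dipolar cycloaddition of a nitrile oxide to an alkyne. In the nitrile oxide `C=C[C:6]#[N+:3][O-:8]`, C6 is triple-bonded to N3, N3 bears a formal positive charge and O8 a formal negative charge, and the double bond of the vinyl group stands directly next to C6. In the alkyne `COC(=O)[C:4]#[C:2]C(F)(F)F`, a triple bond joins C2 and C4, and neither carbon bears a hydrogen. The two alkyne carbons carry different groups, so the partners can pair in two ways. In the pairing drawn, two bonds form: C6-C2 joins the nitrile oxide carbon to the carbon with the trifluoromethyl group, and O8-C4 joins the oxygen to the carbon with the ester group. The product `C=C[c:6]1[n:3][o:8][c:4](C(=O)OC)[c:2]1C(F)(F)F` is an isoxazole, a five-membered ring in which N3 and O8 are neighbours and neither carries a formal charge. C6-N3 and C2-C4, triple bonds in the reactants, are drawn as ring bonds there. Barriers are heights above the separated molecules; one level serves throughout, B3LYP-D3(BJ)/def2-SVP, and the energies are electronic; nothing was optimised in a solvent model: the gas-phase geometries are kept, and the energy in such a model is computed on them as they are. This step's barrier is 5.9 kcal/mol in the gas phase and 6.8 kcal/mol in a conductor-like polarizable continuum model of toluene, a shift of +0.9 kcal/mol with the change of medium. In the class as counted, 285 steps, a median shift of +1.1 kcal/mol is found, and a span of +0.6 kcal/mol to +1.6 kcal/mol for eight of ten; this step is one of the counted; it lies within that span. With a further step of the class in view, the barrier in the conductor-like model of toluene is estimated as the one in the gas phase plus 1.1 kcal/mol, the margin being 0.5 kcal/mol, the span's greatest distance from the median; the margin tells how well the one medium's barrier can stand in for the other's, nothing on the continuum model's accuracy. For the step at hand, 5.9 kcal/mol plus 1.1 kcal/mol gives 7.0 kcal/mol; in the conductor-like model of toluene the calculation finds 6.8 kcal/mol, and that leaves 0.2 kcal/mol, inside the margin; with nothing added the gap would be 0.9 kcal/mol.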